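`[CH2:2]=[S+:3][O-:5].[CH:8]#[CH:9]>>[CH2:2]1[S:3][O:5][CH:9]=[CH:8]1`

`C[C:2](C)=[S+:3][O-:5].[CH:8]#[CH:9]>>C[C:2]1(C)[S:3][O:5][CH:9]=[CH:8]1`

Read from left to right, both reactions drawn here are of one class: each is a 1,3-dipolar cycloaddition of a sulfine (a thiocarbonyl oxide) to an alkyne.

Same in both: the alkyne, the bare one, with C8 and C9 joined by a triple bond and one hydrogen on each, and the sulfine core, where C2 is double-bonded to S3, S3 carries the positive charge and O5 the negative one. Note to self: the ring closes across the two ends of that unit. C2-C8 forms at one end, O5-C9 at the other: two new bonds. Nothing breaks as drawn. C2-S3 drops to a single bond and C8-C9 drops to a double bond. The formal charges on S3 and O5 are gone in the product. The one change sits right on C2, an atom that gains a bond: the hydrogen member has two hydrogens there, the methyl member two methyl groups. Both products are five-membered rings running C2, S3, O5, C9, C8, with C8-C9 as the ring's double bond. C2 is a methylene in the hydrogen member's product and carries the two methyl groups in the methyl member's.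

Each structure is the one optimised in the gas phase, and the solvent model is laid on it by a single point; electronic energy and the level B3LYP-D3(BJ)/def2-SVP hold for every barrier here; for either member a barrier is the height above the separated molecules; two barriers that lie 1.0 kcal/mol or less apart count as too close to call.

The hydrogen member comes to a barrier of 11.9 kcal/mol in the gas phase, the methyl member to one of 14.8 kcal/mol; the gap is 2.9 kcal/mol, and the lower barrier is the hydrogen member's.

In a conductor-like polarizable continuum model of toluene one finds a barrier of 13.3 kcal/mol for the hydrogen member and of 16.5 kcal/mol for the methyl member: the hydrogen member has the lower one, by 3.2 kcal/mol.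

The hydrogen member's barrier moves by +1.4 kcal/mol from the gas phase to the conductor-like model of toluene, the methyl member's by +1.7 kcal/mol; the gap, the methyl member's barrier less the hydrogen member's, goes from +2.9 kcal/mol to +3.2 kcal/mol: a move of 0.3 kcal/mol.

Over 562 counted pairs, made of 457 reactions of this class, a gap moves by 0.2 kcal/mol in the median where a barrier moves by 1.6 kcal/mol (sizes alone), and by 0.5 kcal/mol or less in eight pairs of ten; 276 of the pairs have a gap that is called in the gas phase: in the conductor-like model of toluene the order is kept in 243 of these, turned round in none and too close to call in 33; this pair is one of those counted.

When a further pair of the class is taken up, the gap in the gas phase stands for the gap in the conductor-like model of toluene, give or take 0.5 kcal/mol in eight cases of ten; the barriers themselves move at least twice as far: 1.6 kcal/mol in the median against 0.2 kcal/mol; the 0.5 kcal/mol comes from the spread of the gaps' moves and holds nothing of the error of the continuum model.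

This pair's gap moves by 0.3 kcal/mol, within the 0.5 kcal/mol that eight of ten keep; the hydrogen member has the lower barrier in the gas phase and in the conductor-like model of toluene alike: the order holds.

How often such an estimate holds was counted on some computed cases of the class; for further cases it may hold less often.

Oxidised sulfur needs a larger basis than def2-SVP. B3LYP-D3(BJ)/def2-SVP puts the gas-phase barriers too low: on the same geometries ωB97M-V/def2-TZVP gives 21.7 kcal/mol for the hydrogen member and 24.2 kcal/mol for the methyl member.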